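`CC(=O)/[C:5](C)=[S+:9]/[O-:3].FC(F)(F)OC[C:6]#[CH:4]`

The ring in which the bonds change has five atoms, C5, S9, O3, C6 and C4, and the drawn reaction shows where each of them starts and ends: `CC(=O)/[C:5](C)=[S+:9]/[O-:3].FC(F)(F)OC[C:6]#[CH:4]>>CC(=O)[C@@:5]1(C)[S:9][O:3][C:6](COC(F)(F)F)=[CH:4]1`. The step drawn here, read from left to right, is a 1,3-dipolar cycloaddition of a sulfine (a thiocarbonyl oxide) to an alkyne. This sulfine has two forms, and this step starts from the one with the larger group on carbon across from the oxygen; its barrier and reaction energy count from that form alone.

In the sulfine, C5 carries a methyl group and an acetyl group and is double-bonded to S9, which bears O3. S9 has the formal positive charge and O3 the negative one. In the alkyne, C4 is the terminal carbon, and C6 carries the methylene group with the trifluoromethoxy group on it. Two new bonds form, C5-C4 and O3-C6. C5-S9 drops to a single bond, and the triple bond C4-C6 appears as a double bond in the product. The saddle point has the s-trans shape: the oxygen of the non-reacting carbonyl group stands on the side of its bond to C5 away from the double bond C5-S9.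

How high is that saddle point? And what happens to its height from one kind of energy to the next, or from one level to another on the same geometries?

In what comes next, unless something else is named, an energy here is an electronic energy at ωB97M-V/def2-TZVP on geometries from B3LYP-D3(BJ)/def2-SVP in the gas phase and a barrier is counted from the separated molecules. The calculation places the saddle point at a barrier of 21.3 kcal/mol at ωB97M-V/def2-TZVP//B3LYP-D3(BJ)/def2-SVP in the gas phase, in electronic energy, above the separated molecules.

The next kind of energy brings a barrier of 22.1 kcal/mol at ωB97M-V/def2-TZVP//B3LYP-D3(BJ)/def2-SVP in the gas phase, in electronic energy with zero-point energy, above the separated molecules. At the level of the geometries, going from electronic energy to electronic energy with zero-point energy at B3LYP-D3(BJ)/def2-SVP in the gas phase moves the barrier, counted from the separated molecules, by 0.8 kcal/mol: the two values count as about the same. Enthalpy comes next, with a barrier of 21.6 kcal/mol at ωB97M-V/def2-TZVP//B3LYP-D3(BJ)/def2-SVP in the gas phase, in enthalpy, above the separated molecules. Beside it stands the shift on the geometry's own level: going from electronic energy to enthalpy at B3LYP-D3(BJ)/def2-SVP in the gas phase moves the barrier, counted from the separated molecules, by 0.3 kcal/mol: the two values count as about the same.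

The free energy of activation is the difference in Gibbs free energy between the saddle point and the separated reactants at a chosen temperature and standard state, the quantity that enters the rate constant of transition state theory. For this step the calculation arrives at a barrier of 35.6 kcal/mol at ωB97M-V/def2-TZVP//B3LYP-D3(BJ)/def2-SVP in the gas phase, in free energy (harmonic, 1 atm), above the separated molecules. On the geometry's own level, going from electronic energy to free energy (harmonic, 1 atm) at B3LYP-D3(BJ)/def2-SVP in the gas phase raises the barrier, counted from the separated molecules, by 14.3 kcal/mol. The treatment of the low modes is the next choice, and it yields a barrier of 36.4 kcal/mol at ωB97M-V/def2-TZVP//B3LYP-D3(BJ)/def2-SVP in the gas phase, in free energy (low modes after Grimme, 1 atm), above the separated molecules. The standard state is the remaining choice, with a barrier of 33.7 kcal/mol at ωB97M-V/def2-TZVP//B3LYP-D3(BJ)/def2-SVP in the gas phase, in free energy (harmonic, 1 M), above the separated molecules and a barrier of 34.5 kcal/mol at ωB97M-V/def2-TZVP//B3LYP-D3(BJ)/def2-SVP in the gas phase, in free energy (low modes after Grimme, 1 M), above the separated molecules.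

Now the geometries stay as they are and only the level of the energy changes. With the saddle point and the minima on both sides kept as optimised at B3LYP-D3(BJ)/def2-SVP, the barrier in electronic energy above the separated molecules in the gas phase comes to 11.6 kcal/mol at B3LYP-D3(BJ)/def2-SVP, 19.5 kcal/mol at B3LYP-D3(BJ)/def2-TZVP, 15.8 kcal/mol at M06-2X/6-311+G(d,p), 24.3 kcal/mol at ωB97X-D/def2-TZVP and 21.3 kcal/mol at ωB97M-V/def2-TZVP. How far does each level stand from the one that supplied the geometries? With B3LYP-D3(BJ)/def2-SVP as the reference, B3LYP-D3(BJ)/def2-TZVP//B3LYP-D3(BJ)/def2-SVP gives a barrier, counted from the separated molecules, that is 7.9 kcal/mol higher, in electronic energy in the gas phase. In the same comparison, with B3LYP-D3(BJ)/def2-SVP as the reference, M06-2X/6-311+G(d,p)//B3LYP-D3(BJ)/def2-SVP gives a barrier, counted from the separated molecules, that is 4.2 kcal/mol higher, in electronic energy in the gas phase. The remaining comparison is this one: with B3LYP-D3(BJ)/def2-SVP as the reference, ωB97X-D/def2-TZVP//B3LYP-D3(BJ)/def2-SVP gives a barrier, counted from the separated molecules, that is 12.7 kcal/mol higher, in electronic energy in the gas phase.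

Beyond the saddle point the path reaches the product `CC(=O)[C@]1(C)C=C(COC(F)(F)F)OS1`. The step has a reaction energy of -47.3 kcal/mol at ωB97M-V/def2-TZVP//B3LYP-D3(BJ)/def2-SVP in the gas phase, in electronic energy, between the minima at the two ends of the path. It also has a reaction energy of -55.3 kcal/mol at B3LYP-D3(BJ)/def2-SVP in the gas phase, in electronic energy, between the minima at the two ends of the path.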